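Start with what you can read off the drawing. Here is the parent reaction: `[CH2:9]=[CH:4][CH:8]=[CH2:7].FC[CH:3]=[O:6]>>FC[C@@H:3]1[CH2:9][CH:4]=[CH:8][CH2:7][O:6]1`. The diene `[CH2:9]=[CH:4][CH:8]=[CH2:7]` meets the aldehyde `[O:6]=[CH:3]CF`, and two bonds form, C9-C3 and C7-O6. The aldehyde carries a fluoromethyl group on C3, and it stays the same throughout. The second member uses the diene `[CH2:9]=[CH:4]/[CH:8]=[CH:7]/Sc1ccccc1`. What has been changed? A phenylthio group stands on C7 in place of a hydrogen, with its sulfur bonded directly to an atom that takes on a new bond.

What would you expect from these structures? The forecaster reasoned that the fluoromethyl group would leave the aldehyde short of electrons. It reasoned that the barrier would depend mainly on how well the diene could push electron density into the carbonyl, above all into C3. The forecaster argued that a sulfur with lone pairs on C7 would concentrate density at C9, the carbon that must reach C3. The sulfur lone pair was also expected to ease the partial positive character building on C7 as the oxygen approached. The forecaster expected the phenylthio member to have the lower barrier, and it guessed a size for the gap.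

Unless the sentence names something else, read every energy as electronic energy at ωB97M-V/def2-TZVP on geometries from B3LYP-D3(BJ)/def2-SVP in the gas phase and every barrier as measured from the separated molecules. The blind forecast that the phenylthio member would have the lower barrier holds: the barrier in electronic energy above the separated molecules at ωB97M-V/def2-TZVP//B3LYP-D3(BJ)/def2-SVP in the gas phase for the hydrogen member, 22.3 kcal/mol, is higher than that for the phenylthio member, 17.6 kcal/mol. On the size, the blind forecast of 3.0 kcal/mol for the gap by which the phenylthio member would lie below the other, both barriers taken in electronic energy above the separated molecules at ωB97M-V/def2-TZVP//B3LYP-D3(BJ)/def2-SVP in the gas phase, came out 1.7 kcal/mol too small, which counts as a hit.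

How far apart do the two members stand? The barrier in electronic energy above the separated molecules at ωB97M-V/def2-TZVP//B3LYP-D3(BJ)/def2-SVP in the gas phase of the phenylthio member lies 4.7 kcal/mol below that of the hydrogen member.

Now look at the two transition states, both endo, each with a ring of six reacting atoms. The new group stands on C7. The bond to ask about next is C7-O6. C7-O6 at the transition state of the phenylthio member, 2.27 Å, is longer than that bond at the transition state of the hydrogen member, 2.06 Å. Bond orders are Wiberg bond orders in the IAO basis, at B3LYP-D3(BJ)/def2-SVP. Now for how far this bond has come: the share of its change in bond order that C7-O6 has made at the transition state of the hydrogen member, 35%, is larger than that at the transition state of the phenylthio member, 22%.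

The other new bond is C9-C3, at the opposite end of the diene. C9-C3 at the transition state of the hydrogen member, 2.03 Å, is longer than that bond at the transition state of the phenylthio member, 1.92 Å, and the share of its change in bond order that C9-C3 has made at the transition state of the phenylthio member, 52%, is larger than that at the transition state of the hydrogen member, 46%. Set the two bonds of one structure side by side: at the transition state of the phenylthio member, C9-C3 is further along than C7-O6.

Where does each saddle point sit on the path? The transition state of the hydrogen member is central, and the transition state of the phenylthio member is early.

And where does the step end? The reaction energy in electronic energy between the separate, relaxed molecules of the two sides at ωB97M-V/def2-TZVP//B3LYP-D3(BJ)/def2-SVP in the gas phase for the hydrogen member, -29.8 kcal/mol, is lower than that for the phenylthio member, -28.4 kcal/mol.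

Does the length of the new carbon-oxygen bond at the transition state go along with the barrier here?

In this pair the lower barrier in electronic energy above the separated molecules at ωB97M-V/def2-TZVP//B3LYP-D3(BJ)/def2-SVP in the gas phase goes with the longer C7-O6 distance at the transition state.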